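`CC(=O)[C:5](CCC/[CH:7]=[CH:6]/[CH:8]=[CH2:4])=[CH2:1]`

Let us start with what the board shows. C5 carries an acetyl group, a carbonyl group with a methyl on it, and C5 is double-bonded to C1, a methylene end with two hydrogens. C5 also carries a tether of three methylene groups, and that tether ends at C7. C7 bears one hydrogen and is double-bonded to C6; C6 is singly bonded to C8; C8 is double-bonded to C4, the second methylene end. So one molecule holds the four-carbon chain C7, C6, C8, C4 and the double bond C1-C5, joined through the tether. Written out, the step is `CC(=O)[C:5](CCC/[CH:7]=[CH:6]/[CH:8]=[CH2:4])=[CH2:1]>>CC(=O)[C@@:5]12CCC[C@@H:7]1[CH:6]=[CH:8][CH2:4][CH2:1]2`.

The step drawn here, read from left to right, is an intramolecular Diels-Alder reaction.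

Comparing the two sides, we see that C4-C1 forms and C7-C5 forms. C1-C5 drops to a single bond, C4-C8 drops to a single bond and C6-C7 drops to a single bond, while C8-C6 rises to a double bond. The product as drawn holds a six-membered ring fused to a five-membered ring. The three methylene groups of the tether end up in the five-membered ring, and the acetyl group stays on a ring-fusion carbon. The transition state in the calculation is cis, with a cis ring fusion, and s-trans: the carbonyl group on C5 has its oxygen on the side of its bond to C5 away from the double bond C1-C5.

Before any number, we fix our terms. Unless something else is named, barriers are counted from the minimum at the reactant end of the path and given in electronic energy, in the gas phase, at B3LYP-D3(BJ)/def2-SVP. Bond orders are Wiberg bond orders in the IAO basis.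

We walk the path from the reactant end, with our fingers on the atom pairs C4 and C1, and C7 and C5. At 2% of the stretch of the path in which the bonds change, the electronic energy at B3LYP-D3(BJ)/def2-SVP in the gas phase is 9.9 kcal/mol above the minimum at the reactant end of the path, with C4-C1 at 2.76 Å (bond order 0.07), C7-C5 at 2.73 Å (0.04).

Where does the transition state lie? The transition state comes at 44% of the stretch of the path in which the bonds change.

How high does it stand? The calculation gives a barrier that comes to 17.6 kcal/mol in electronic energy above the minimum at the reactant end of the path at B3LYP-D3(BJ)/def2-SVP in the gas phase. Beside that stands a barrier that comes to 23.2 kcal/mol in electronic energy above the minimum at the reactant end of the path at ωB97M-V/def2-TZVP//B3LYP-D3(BJ)/def2-SVP in the gas phase.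

Is this transition state early or late? Early or late is judged here by the bond orders: on average the two forming bonds have come 33% of their way at the transition state (early under 40%, late over 60%), which makes it early; the place on the way, in per cent of the stretch, is a second measure.

For the path as a whole, the path has a single stage.

Now to C4-C1 and C7-C5 on the product side of the barrier. At 76% of the stretch of the path in which the bonds change, the electronic energy at B3LYP-D3(BJ)/def2-SVP in the gas phase is 1.9 kcal/mol below the minimum at the reactant end of the path, with C4-C1 at 1.71 Å (bond order 0.90), C7-C5 at 2.10 Å (0.64). From the point at 76% of that stretch the energy has 27.6 kcal/mol yet to fall to the minimum at the product end of the path. The step carries a reaction energy that comes to -29.5 kcal/mol in electronic energy between the minima at the two ends of the path at B3LYP-D3(BJ)/def2-SVP in the gas phase.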